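Look at what is drawn, and start with the atoms that react: `[CH:8]#[N+:3][CH2-:5].C1C[C:2](=[O:6])C1>>C1C[C:2]2(C1)[CH:8]=[N:3][CH2:5][O:6]2`. In this hydrogen member, C8 carries one hydrogen and a triple bond to N3, and C5 is a methylene end on that same nitrogen. The partner is `[O:6]=[C:2]1CCC1`. Its ring has four carbons. C2 is the carbonyl carbon of that ring, double-bonded to O6.

Now change one group. Put an ethyl group on C8 in place of the hydrogen and you have `[CH2-:5][N+:3]#[C:8]CC`, the ethyl member, with the same ketone as its partner. Where does the change sit? Directly on a reacting atom. Read the product `[CH:8]1=[N:3][CH2:5][O:6][C:2]12CCC2` and you see what must happen: C8-C2 forms, C5-O6 forms, C8-N3 drops to a double bond, and C2-O6 drops to a single bond. C8 is an atom that gains a bond, and the ethyl group stands on it.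

What are you left to ask? How high is the barrier with each group on C8? Which new bond has come further at each transition state? What charge sits on C8? Where does the step end?

A word on the energies: the level is ωB97M-V/def2-TZVP//B3LYP-D3(BJ)/def2-SVP in the gas phase and the energies are given in electronic energy, unless something else is named; a barrier is counted from the separated molecules. Now the two barriers: from the hydrogen member to the ethyl member the barrier in electronic energy above the separated molecules at ωB97M-V/def2-TZVP//B3LYP-D3(BJ)/def2-SVP in the gas phase goes down by 2.4 kcal/mol, from 4.8 kcal/mol to 2.4 kcal/mol.

Go on to the two transition states and look at each in turn. One convention before you do: charges are IAO charges and bond orders are Wiberg bond orders in the IAO basis, at B3LYP-D3(BJ)/def2-SVP. Where on the path do they stand? The transition state is early in both members.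

The group stands on C8. The new bond at that atom is C8-C2, and the other new bond is C5-O6. Which of the two has come further? At the transition state of the hydrogen member, C5-O6 is less advanced than C8-C2, and C8-C2 is further along than C5-O6 at the transition state of the ethyl member.

Next, the atom that carries the change: what charge sits on it? The charge on C8 at the transition state of the hydrogen member, -0.08 e, is more negative than that at the transition state of the ethyl member, 0.07 e. What about the other reacting atoms, and how evenly the bonds change? The two members are about the same in the mean share of their change in bond order that the two forming bonds have made, the charge on C5, the charge on C2, the charge on O6 and the synchronicity, all at the transition state.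

Where does the step end? The reaction energy in electronic energy between the separate, relaxed molecules of the two sides at ωB97M-V/def2-TZVP//B3LYP-D3(BJ)/def2-SVP in the gas phase for the hydrogen member, -58.1 kcal/mol, is higher than that for the ethyl member, -60.8 kcal/mol.

One last question: how do the two barriers stand at the level used for the geometries? The barrier in electronic energy above the separated molecules at B3LYP-D3(BJ)/def2-SVP in the gas phase for the hydrogen member, 3.7 kcal/mol, is higher than that for the ethyl member, 0.8 kcal/mol.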